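Let us look at what we have on the board: `CC(C)[C:1](=[O:10])[CH:3]=[C:4]=[O:7].CO[C:2]#[CH:8]>>CO[c:2]1[o:10][c:1](C(C)C)[cH:3][c:4](=[O:7])[cH:8]1`. In the left-hand molecule C1 carries the isopropyl group and the carbonyl oxygen O10. C3 is the carbon with one hydrogen between C1 and C4, and C4 is the ketene carbon, double-bonded to O7. In the right-hand molecule C2 carries the methoxy group, while C8 is the terminal alkyne carbon with its hydrogen. Two bonds form, O10-C2 and C4-C8. The product is a six-membered ring with the methoxy group and the isopropyl group on the two carbons flanking the ring oxygen. The step drawn here, read from left to right, is a [4+2] cycloaddition of an alpha-oxoketene with an alkyne to a 4H-pyran-4-one.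

The forecaster reasoned that C4 would be the electrophilic end of the ketene partner. It reasoned that the methoxy group would push electron density onto C8. The forecaster expected this polar match to hold the barrier down, and it expected the reluctance of an alkyne and the distortion of both linear partners to push the barrier back up. The forecaster reasoned that two pi bonds would become two sigma bonds, and that the ketene would become a conjugated ketone. It expected cyclic conjugation in the new ring to add to a strongly negative reaction energy.

Before we write any energy on the board, we need one convention: unless something else is named, an energy here is an electronic energy at ωB97M-V/def2-TZVP on geometries from B3LYP-D3(BJ)/def2-SVP in the gas phase, and a barrier is counted from the separated molecules. The calculation gives a barrier of 10.8 kcal/mol in electronic energy above the separated molecules at ωB97M-V/def2-TZVP//B3LYP-D3(BJ)/def2-SVP in the gas phase. The blind forecast of 17.0 kcal/mol for the barrier in electronic energy above the separated molecules at ωB97M-V/def2-TZVP//B3LYP-D3(BJ)/def2-SVP in the gas phase lies 6.2 kcal/mol over the calculated value.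

Now we ask where the count begins. For two partners we have two candidates, the separated molecules and the complex that they form. The second choice yields a barrier of 16.9 kcal/mol in electronic energy above the complex of the two partners at ωB97M-V/def2-TZVP//B3LYP-D3(BJ)/def2-SVP in the gas phase. The two zeros lie apart, and counted from the complex of the two partners the barrier in electronic energy at B3LYP-D3(BJ)/def2-SVP in the gas phase is 7.7 kcal/mol higher than counted from the separated molecules. Keep basis-set superposition in mind: with a double-zeta basis, partners that sit close use each other's basis functions, so the complex and the saddle point both come out a few kcal/mol too low relative to the separated molecules.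

Now we keep the geometries and change the method behind the energy. On the geometries optimised at B3LYP-D3(BJ)/def2-SVP, the saddle point's and those of the minima on both sides, the barrier in electronic energy above the separated molecules in the gas phase comes to 4.0 kcal/mol at B3LYP-D3(BJ)/def2-SVP, 8.2 kcal/mol at B3LYP/6-31G(d), 3.1 kcal/mol at B3LYP-D3(BJ)/6-31G(d) and 10.8 kcal/mol at ωB97M-V/def2-TZVP. We measure the other entries against the method that supplied the geometries. In electronic energy in the gas phase, the change from B3LYP-D3(BJ)/def2-SVP to B3LYP/6-31G(d)//B3LYP-D3(BJ)/def2-SVP raises the barrier, counted from the separated molecules, by 4.2 kcal/mol. In the same comparison, in electronic energy in the gas phase, the change from B3LYP-D3(BJ)/def2-SVP to B3LYP-D3(BJ)/6-31G(d)//B3LYP-D3(BJ)/def2-SVP moves the barrier, counted from the separated molecules, by 0.9 kcal/mol, which counts as about the same.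

That leaves where the step leads. We write down a -64.1 kcal/mol reaction energy in electronic energy between the minima at the two ends of the path at ωB97M-V/def2-TZVP//B3LYP-D3(BJ)/def2-SVP in the gas phase. We add a -67.0 kcal/mol reaction energy in electronic energy between the minima at the two ends of the path at B3LYP-D3(BJ)/def2-SVP in the gas phase. We finish with a -70.2 kcal/mol reaction energy in electronic energy between the separate, relaxed molecules of the two sides at ωB97M-V/def2-TZVP//B3LYP-D3(BJ)/def2-SVP in the gas phase. The blind forecast of -58.0 kcal/mol for the reaction energy in electronic energy between the separate, relaxed molecules of the two sides at ωB97M-V/def2-TZVP//B3LYP-D3(BJ)/def2-SVP in the gas phase lies 12.2 kcal/mol over the calculated value.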